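`COC(=O)[C:6](C(C)=O)=[N+:8]=[N-:3].COC(=O)C[C:2]#[CH:4]`

How high is the barrier of this step, and what exactly is that number counted from?

Let us start with the drawing. One carbon, C6, carries an ester group and an acetyl group, and it is bonded to N8, which is bonded in turn to N3. In the other molecule, C4 is the terminal alkyne carbon with its hydrogen, and C2 carries a methylene that bears an ester group. Here is the step: `COC(=O)[C:6](C(C)=O)=[N+:8]=[N-:3].COC(=O)C[C:2]#[CH:4]>>COC(=O)C[C:2]1=[CH:4][N:3]=[N:8][C@@:6]1(C(C)=O)C(=O)OC`. As drawn, from left to right, this step is a 1,3-dipolar cycloaddition of a diazo compound to an alkyne.

Reading the two sides, C6-C2 forms and N3-C4 forms, so a ring of five atoms closes: C6, C2, C4, N3 and N8. C6-N8 drops to a single bond, and C2-C4 is a double bond in the product. C6 keeps its ester and acetyl groups as a ring carbon.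

What might one expect before any calculation? The forecaster reasoned that the ester and acetyl groups made the dipole electron-poor. It judged the alkyne unactivated, since the ester group on the methylene was insulated from the triple bond. It reasoned that this mismatched pair should have a weak orbital interaction. It argued that C6 should bond to the substituted alkyne end at a cost, and that both carbonyl groups should rotate out of conjugation as C6 pyramidalized. The forecaster concluded that each of these should push the barrier up. For the overall energy, the forecaster reasoned that two new sigma bonds replacing two pi bonds should pay strongly, and that the energy-rich diazo compound should add to that. It thought the lost conjugation at the diazo carbon and the quaternary center in the ring should take some of that back.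

For the numbers that come now, unless the sentence names something else, read every energy as electronic energy at ωB97M-V/def2-TZVP on geometries from B3LYP-D3(BJ)/def2-SVP in the gas phase and every barrier as measured from the separated molecules. The calculation gives a barrier of 22.1 kcal/mol at ωB97M-V/def2-TZVP//B3LYP-D3(BJ)/def2-SVP in the gas phase, in electronic energy, above the separated molecules. The blind forecast of 24.0 kcal/mol for the barrier in electronic energy above the separated molecules at ωB97M-V/def2-TZVP//B3LYP-D3(BJ)/def2-SVP in the gas phase was 1.9 kcal/mol too high, which counts as a hit.

Where else can the count start? Taken from the other starting point, the same saddle point carries a barrier of 27.8 kcal/mol at ωB97M-V/def2-TZVP//B3LYP-D3(BJ)/def2-SVP in the gas phase, in electronic energy, above the complex of the two partners. Ask the same of the level that made the geometries. Counted from the complex of the two partners the barrier in electronic energy at B3LYP-D3(BJ)/def2-SVP in the gas phase is 10.6 kcal/mol higher than counted from the separated molecules. The depth of the complex is no sharp number here: in a double-zeta basis close partners borrow each other's basis functions, and that lowers both the complex and the transition state by a few kcal/mol against the separated molecules.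

Now hold the structures fixed and change the level. In a single line, one set of structures, the saddle point and the minima on both sides as optimised at B3LYP-D3(BJ)/def2-SVP, gives a barrier in electronic energy above the separated molecules in the gas phase of 14.4 kcal/mol at B3LYP-D3(BJ)/def2-SVP, 13.0 kcal/mol at B3LYP-D3(BJ)/6-31G(d), 24.5 kcal/mol at M06-2X/def2-TZVP and 22.1 kcal/mol at ωB97M-V/def2-TZVP. Take the shifts one at a time. With B3LYP-D3(BJ)/def2-SVP as the reference, B3LYP-D3(BJ)/6-31G(d)//B3LYP-D3(BJ)/def2-SVP gives a barrier, counted from the separated molecules, that is 1.4 kcal/mol lower, in electronic energy in the gas phase. With B3LYP-D3(BJ)/def2-SVP as the reference, M06-2X/def2-TZVP//B3LYP-D3(BJ)/def2-SVP gives a barrier, counted from the separated molecules, that is 10.1 kcal/mol higher, in electronic energy in the gas phase.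

Last comes a continuum around the molecules. Going from the gas phase to a conductor-like polarizable continuum model of toluene at B3LYP-D3(BJ)/def2-SVP, in electronic energy, raises the barrier, counted from the separated molecules, by 1.5 kcal/mol, and going from the gas phase to the SMD (solvation model based on density) continuum model of toluene at B3LYP-D3(BJ)/def2-SVP, in electronic energy, raises the barrier, counted from the separated molecules, by 1.7 kcal/mol. Going from the gas phase to a conductor-like polarizable continuum model of acetonitrile at B3LYP-D3(BJ)/def2-SVP, in electronic energy, raises the barrier, counted from the separated molecules, by 2.7 kcal/mol, and going from the gas phase to the SMD (solvation model based on density) continuum model of acetonitrile at B3LYP-D3(BJ)/def2-SVP, in electronic energy, raises the barrier, counted from the separated molecules, by 2.4 kcal/mol.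

Where does the step lead? The path shows a -38.4 kcal/mol reaction energy at ωB97M-V/def2-TZVP//B3LYP-D3(BJ)/def2-SVP in the gas phase, in electronic energy, between the minima at the two ends of the path. The geometry's own level has a -32.9 kcal/mol reaction energy at B3LYP-D3(BJ)/def2-SVP in the gas phase, in electronic energy, between the minima at the two ends of the path. The two sides show a -43.2 kcal/mol reaction energy at ωB97M-V/def2-TZVP//B3LYP-D3(BJ)/def2-SVP in the gas phase, in electronic energy, between the separate, relaxed molecules of the two sides. The blind forecast of -35.0 kcal/mol for the reaction energy in electronic energy between the separate, relaxed molecules of the two sides at ωB97M-V/def2-TZVP//B3LYP-D3(BJ)/def2-SVP in the gas phase was 8.2 kcal/mol too high.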